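Which groups sit on or next to the reacting atoms in `C[Si:9](C)(C)[O:8]/[CH:6]=[CH:2]\[C:3](C1OCCO1)=[O:5]>>C[Si:9](C)(C)[O:5]/[C:3](C1OCCO1)=[CH:2]\[CH:6]=[O:8]`? On the left of the arrow, O8 carries a trimethylsilyl group through Si9 and is bonded to C6, a carbon with one hydrogen. C6 is doubly bonded to C2, which also has one hydrogen, and C2 is joined to the carbonyl carbon C3. C3 is doubly bonded to O5 and also carries a dioxolane ring, attached through the ring carbon that lies between the two ring oxygens.

How are the two oxygens related? They are the ends of one unbroken chain: O8, C6, C2, C3, O5. The drawing places O8 and C3 on the same side of the double bond between C6 and C2.

What stands on the right of the arrow? Si9 now sits on O5 and keeps its three methyl groups. O8 carries no silicon and has become the oxygen of an aldehyde at C6. C3 and C2 now share a double bond, and C6 and C2 share a single one. O5 and C6 stand on the same side of the new double bond.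

What stays untouched? The dioxolane ring stays whole, with five ring atoms on both sides. No carbon-carbon bond forms or breaks in this step. Two bonds to Si9 are at stake, one to O5 that forms and one to O8 that breaks.

So the whole event is one silicon group passing between two oxygens of one molecule, with the double bonds of the chain trading places. How high is the barrier to this transfer?

Energies are electronic, at B3LYP-D3(BJ)/def2-SVP; the barrier is counted from the minimum at the reactant end of the path; each number in a solvent rests on single points at the gas-phase geometries and is set against the gas phase; 0.5 kcal/mol or less counts as about the same. The calculation assigns the transfer of Si9 from O8 to O5 a barrier of 11.3 kcal/mol in the gas phase. The saddle point of this transfer lies between the two drawn minima, with Si9 on O8 at one end of the path and on O5 at the other.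

For acetonitrile, the conductor-like model raises the barrier by 0.2 kcal/mol; SMD leaves it unchanged to the tenth of a kcal/mol: both count as about the same as in the gas phase. For toluene, the conductor-like model raises the barrier by 0.1 kcal/mol; SMD leaves it unchanged to the tenth of a kcal/mol: both count as about the same as in the gas phase. In the conductor-like model the barrier comes out about the same in acetonitrile and in toluene: 0.1 kcal/mol apart.

The charges are IAO charges. The labelled atoms are Si9, O8, C6, C2, C3 and O5 of the drawn chain: O5-Si9 forms, O8-Si9 breaks, C3-C2 rises to a double bond, C6-O8 rises to a double bond, O5-C3 drops to a single bond, and C2-C6 drops to a single bond. Signs aside, the labelled atoms bear about as much charge at the transition state as at the reactant end of the path. In every 100 steps computed alike whose labelled atoms bear about as much charge, signs aside, at the transition state, acetonitrile in the conductor-like model lowers the barrier in 46, raises it in 18 and leaves it about the same in 36: this step belongs to the 36 with about the same barrier; in SMD acetonitrile leaves this step's barrier about the same.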